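Notes to self on what "the barrier" means for this cycloaddition. Start with the drawings. The diene is `N#C/[CH:1]=[CH:8]\[CH:3]=[CH2:5]`: a four-carbon chain C1, C8, C3, C5, with a cyano group on C1 and a plain methylene end at C5. The alkene is `N#C/[CH:9]=[CH:2]/Cl`: a cyano group on C9 and a chlorine on C2. In the product `N#C[C@H:1]1[CH:8]=[CH:3][CH2:5][C@@H:9](C#N)[C@@H:2]1Cl` the bonds C5-C9 and C1-C2 are new bonds, so a six-membered ring closes. C5-C3, C8-C1 and C9-C2 each drop to a single bond, and C3-C8 rises to a double bond. The chlorine-bearing C2 ends up between the two carbons that carry cyano groups. The reacting atoms form a ring of six atoms at the transition state, and its shape is exo.

Now what one would say with no numbers at hand. The forecaster reasoned that the cyano group and the chlorine on the alkene pull electrons and should bring the barrier down relative to a bare alkene. It reasoned that the cyano group on the diene would spoil the polarity match between the partners, so that this help should be partial. The forecaster thought that folding the diene into its reactive shape would push the cyano group on C1 against the hydrogen on C5 and would cost energy. For the reaction energy, the forecaster argued that trading two pi bonds for two sigma bonds should release a lot of energy. It expected three neighbouring substituents on the ring to take something off that release.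

Convention before any energy: the level is ωB97M-V/def2-TZVP//B3LYP-D3(BJ)/def2-SVP in the gas phase and the energies are given in electronic energy, unless something else is named; a barrier is counted from the separated molecules. For this saddle point the calculation gives a barrier in electronic energy above the separated molecules at ωB97M-V/def2-TZVP//B3LYP-D3(BJ)/def2-SVP in the gas phase that comes to 25.3 kcal/mol. On the height of the barrier, the blind forecast of 25.5 kcal/mol for the barrier in electronic energy above the separated molecules at ωB97M-V/def2-TZVP//B3LYP-D3(BJ)/def2-SVP in the gas phase was 0.2 kcal/mol too high, which counts as a hit. The two sides of the equation are separated by a reaction energy of -42.2 kcal/mol in electronic energy between the separate, relaxed molecules of the two sides at ωB97M-V/def2-TZVP//B3LYP-D3(BJ)/def2-SVP in the gas phase. The blind forecast of -34.0 kcal/mol for the reaction energy in electronic energy between the separate, relaxed molecules of the two sides at ωB97M-V/def2-TZVP//B3LYP-D3(BJ)/def2-SVP in the gas phase was 8.2 kcal/mol too high.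

Next, the same saddle point quoted in other kinds of energy. Zero-point energy is the vibrational energy that a molecule keeps even in its lowest vibrational state. Adding it in, going from electronic energy to electronic energy with zero-point energy at B3LYP-D3(BJ)/def2-SVP in the gas phase raises the barrier, counted from the separated molecules, by 1.6 kcal/mol. One kind further, going from electronic energy to enthalpy at B3LYP-D3(BJ)/def2-SVP in the gas phase moves the barrier, counted from the separated molecules, by 0.7 kcal/mol, which counts as about the same. Then the free energy: going from electronic energy to free energy (harmonic, 1 atm) at B3LYP-D3(BJ)/def2-SVP in the gas phase raises the barrier, counted from the separated molecules, by 15.1 kcal/mol. With the other treatment of the low modes, I get a barrier in free energy (low modes after Grimme, 1 atm) above the separated molecules at ωB97M-V/def2-TZVP//B3LYP-D3(BJ)/def2-SVP in the gas phase that comes to 40.7 kcal/mol. Finally the standard state, where the harmonic value is a barrier in free energy (harmonic, 1 M) above the separated molecules at ωB97M-V/def2-TZVP//B3LYP-D3(BJ)/def2-SVP in the gas phase that comes to 38.5 kcal/mol.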